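What has to happen between `C[C:8](=[C:7]=N)[NH2:5]` and `[H]/[N:6]=[CH:2]\C` to give `[H]/N=[C:7](/[C:8](C)=[N:5]/[H])[CH:2](C)[NH2:6]`? Two bonds form, C7-C2 and N6-H5, and one bond, N5-H5, breaks. Around them the drawn bonds adjust: C8-C7 drops to a single bond, C8-N5 rises to a double bond, and C2-N6 drops to a single bond. H5 leaves the amino nitrogen of one molecule and ends on the imine nitrogen of the other, while the two carbons join. At the saddle point the reacting atoms form a ring of six atoms: H5, N5, C8, C7, C2 and N6.

A sceptic asks at once what a barrier for this step is worth as a single number. The saddle point and the minima on both sides were optimised at B3LYP-D3(BJ)/def2-SVP; every other level is a single point on those geometries. Before any energy, the convention must be fixed: energies are given in electronic energy at B3LYP-D3(BJ)/def2-SVP in the gas phase, unless something else is named, and a barrier is counted from the separated molecules.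

How much does the choice of level do to this one barrier? The question is put to each of the other two levels in turn. Going from B3LYP-D3(BJ)/def2-SVP to M06-2X/def2-TZVP//B3LYP-D3(BJ)/def2-SVP, in electronic energy in the gas phase, raises the barrier, counted from the separated molecules, by 9.2 kcal/mol. The second level receives the same test, and going from B3LYP-D3(BJ)/def2-SVP to ωB97M-V/def2-TZVP//B3LYP-D3(BJ)/def2-SVP, in electronic energy in the gas phase, raises the barrier, counted from the separated molecules, by 9.4 kcal/mol.

With the shifts known, what are the barriers themselves? For the level of the geometries the calculation finds a barrier in electronic energy above the separated molecules at B3LYP-D3(BJ)/def2-SVP in the gas phase that comes to 8.8 kcal/mol. Next in the same order stands a barrier in electronic energy above the separated molecules at M06-2X/def2-TZVP//B3LYP-D3(BJ)/def2-SVP in the gas phase that comes to 18.0 kcal/mol. The third entry is a barrier in electronic energy above the separated molecules at ωB97M-V/def2-TZVP//B3LYP-D3(BJ)/def2-SVP in the gas phase that comes to 18.1 kcal/mol.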